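Let us put the allyl reaction on the board: `C=CC[N:7]=[N+:6]=[N-:5].FC(F)(F)[C:9]#[C:2]C(F)(F)F>>C=CC[n:7]1[n:6][n:5][c:2](C(F)(F)F)[c:9]1C(F)(F)F`. Beside it we write the vinyl reaction: `C=C[N:7]=[N+:6]=[N-:5].FC(F)(F)[C:9]#[C:2]C(F)(F)F>>C=C[n:7]1[n:6][n:5][c:2](C(F)(F)F)[c:9]1C(F)(F)F`. The alkyne is the same in both, with a trifluoromethyl group on C2 and another on C9. The azide chain runs N7, N6, N5, and the one thing we change is the group on N7. N7 is a reacting atom, so the change sits directly on an atom that gains a bond. Two bonds form, N7-C9 and N5-C2. The product on each side has a five-membered ring of three nitrogens and two carbons. In the allyl azide a saturated carbon stands between N7 and the double bond; in the vinyl azide the double bond is attached directly to N7.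

The forecaster thought that the low empty orbital of the alkyne would make donation from the azide the main control on the barrier. It reasoned that the allyl group would behave like a simple alkyl substituent. It expected the vinyl group to be conjugated with the azide. That conjugation should raise the filled azide orbital that interacts with the alkyne, and it should lower the barrier. The forecaster also expected a cost, because the conjugated azide would lose some of its stabilization in the transition state. It judged that the electronic boost would outweigh that loss. The forecaster concluded that the vinyl member would have the lower barrier, and it judged how wide the gap would be.

Energies are given in electronic energy at ωB97M-V/def2-TZVP//B3LYP-D3(BJ)/def2-SVP in the gas phase and a barrier is counted from the separated molecules, unless something else is named. As for which member sits where, the blind forecast that the vinyl member would have the lower barrier does not hold: the barrier in electronic energy above the separated molecules at ωB97M-V/def2-TZVP//B3LYP-D3(BJ)/def2-SVP in the gas phase for the allyl member, 11.4 kcal/mol, is lower than that for the vinyl member, 14.1 kcal/mol. The blind forecast of 1.5 kcal/mol for the gap by which the vinyl member would lie below the other, both barriers taken in electronic energy above the separated molecules at ωB97M-V/def2-TZVP//B3LYP-D3(BJ)/def2-SVP in the gas phase, came out 4.2 kcal/mol too large. The difference between the two members comes out plainly: the barrier in electronic energy above the separated molecules at ωB97M-V/def2-TZVP//B3LYP-D3(BJ)/def2-SVP in the gas phase of the allyl member lies 2.7 kcal/mol below that of the vinyl member.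

Now we look at each transition state. The bond orders are of Wiberg's kind, in the IAO basis, at B3LYP-D3(BJ)/def2-SVP. The group sits on N7. The bond to ask about next is N7-C9, and we read it beside N5-C2. We start on the allyl side: N7-C9 at the transition state of the allyl member, 2.14 Å, is shorter than N5-C2, 2.23 Å. N7-C9 and N5-C2 are about equally far along at the transition state of the allyl member. On the vinyl side, N7-C9 at the transition state of the vinyl member, 2.16 Å, is shorter than N5-C2, 2.20 Å. At the transition state of the vinyl member, N7-C9 and N5-C2 are about equally far along. Across the pair, the two members are about the same in the N7-C9 distance, the mean share of their change in bond order that the two forming bonds have made and the synchronicity, all at the transition state.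

Where on the path does the saddle point sit? The transition state is early in both members. And where does the step end? The reaction energy in electronic energy between the separate, relaxed molecules of the two sides at ωB97M-V/def2-TZVP//B3LYP-D3(BJ)/def2-SVP in the gas phase for the allyl member, -81.9 kcal/mol, is lower than that for the vinyl member, -77.5 kcal/mol. Last, the barriers once more: the barrier in electronic energy above the separated molecules at B3LYP-D3(BJ)/def2-SVP in the gas phase for the vinyl member, 8.5 kcal/mol, is higher than that for the allyl member, 5.7 kcal/mol.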